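The ring in which the bonds change holds five atoms at the saddle point of this step, `N#Cc1ccc([N:4]=[N+:6]=[N-:1])cc1.C/[CH:5]=[CH:9]\C=O>>C[C@H:5]1[N:1]=[N:6][N:4](c2ccc(C#N)cc2)[C@H:9]1C=O`: N4, N6 and N1 from the azide, C5 and C9 from the alkene. The step drawn here, read from left to right, is a 1,3-dipolar cycloaddition of an azide to an alkene.

On the left, N4 carries the aryl ring with its cyano group, C9 carries the aldehyde group and C5 carries the methyl group. On the right, N4-C9 and N1-C5 are new bonds, and the product holds a five-membered ring with three nitrogens in a row. C9-C5 drops to a single bond, and so does N4-N6. At the saddle point the aldehyde group is s-trans: its oxygen lies on the side of its bond to C9 away from the double bond C9-C5.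

The saddle point and the minima on both sides were optimised at B3LYP-D3(BJ)/def2-SVP, and every other level here is a single point on those same structures. For someone planning this reaction, two things are open. How high is the barrier at each level? How far apart do the levels put it? Energies are given in electronic energy at B3LYP-D3(BJ)/def2-SVP in the gas phase and a barrier is counted from the separated molecules, unless something else is named.

Take the shifts one level at a time. The first single point changes both the functional name and the basis set. With B3LYP-D3(BJ)/def2-SVP as the reference, M06-2X/6-311+G(d,p)//B3LYP-D3(BJ)/def2-SVP gives a barrier, counted from the separated molecules, that is 4.3 kcal/mol higher, in electronic energy in the gas phase. The next one again changes both parts of the name. With B3LYP-D3(BJ)/def2-SVP as the reference, PBE0-D3(BJ)/def2-TZVP//B3LYP-D3(BJ)/def2-SVP gives a barrier, counted from the separated molecules, that is 1.8 kcal/mol higher, in electronic energy in the gas phase. The last two levels share one functional name and carry two different basis sets. For the first of that pair, with B3LYP-D3(BJ)/def2-SVP as the reference, ωB97X-D/def2-SVP//B3LYP-D3(BJ)/def2-SVP gives a barrier, counted from the separated molecules, that is 4.4 kcal/mol higher, in electronic energy in the gas phase. For the second of that pair, with B3LYP-D3(BJ)/def2-SVP as the reference, ωB97X-D/def2-TZVP//B3LYP-D3(BJ)/def2-SVP gives a barrier, counted from the separated molecules, that is 7.5 kcal/mol higher, in electronic energy in the gas phase.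

Now the barriers themselves, in the same order. Level after level on the same structures (the saddle point and the minima on both sides, from B3LYP-D3(BJ)/def2-SVP), the barrier in electronic energy above the separated molecules in the gas phase reads 13.1 kcal/mol at B3LYP-D3(BJ)/def2-SVP, 17.4 kcal/mol at M06-2X/6-311+G(d,p), 14.9 kcal/mol at PBE0-D3(BJ)/def2-TZVP, 17.5 kcal/mol at ωB97X-D/def2-SVP and 20.6 kcal/mol at ωB97X-D/def2-TZVP.

What about the other end of the path, the ring product `C[C@H]1N=NN(c2ccc(C#N)cc2)[C@H]1C=O` set against the two starting molecules? The calculation starts with a reaction energy that comes to -24.3 kcal/mol between the separate, relaxed molecules of the two sides, in electronic energy at B3LYP-D3(BJ)/def2-SVP in the gas phase. Next comes a reaction energy that comes to -30.0 kcal/mol between the separate, relaxed molecules of the two sides, in electronic energy at M06-2X/6-311+G(d,p)//B3LYP-D3(BJ)/def2-SVP in the gas phase. The following single point gives a reaction energy that comes to -28.4 kcal/mol between the separate, relaxed molecules of the two sides, in electronic energy at PBE0-D3(BJ)/def2-TZVP//B3LYP-D3(BJ)/def2-SVP in the gas phase. The pair with one functional name opens with a reaction energy that comes to -31.6 kcal/mol between the separate, relaxed molecules of the two sides, in electronic energy at ωB97X-D/def2-SVP//B3LYP-D3(BJ)/def2-SVP in the gas phase. Its second member has a reaction energy that comes to -26.4 kcal/mol between the separate, relaxed molecules of the two sides, in electronic energy at ωB97X-D/def2-TZVP//B3LYP-D3(BJ)/def2-SVP in the gas phase.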